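Which groups sit on or next to the reacting atoms in `c1ccc([N+:9](=[CH2:6])[O-:3])cc1.N#CC[C:7]#[CH:5]>>N#CC[C:7]1=[CH:5][CH2:6][N:9](c2ccccc2)[O:3]1`?

The step drawn here, read from left to right, is a 1,3-dipolar cycloaddition of a nitrone to an alkyne.

What does the nitrone bring? In `[CH2:6]=[N+:9]([O-:3])c1ccccc1`, C6 is a methylene end, double-bonded to N9. N9 bears the phenyl group and a formal positive charge, while O3 bears a formal negative charge.

What does the alkyne bring? In `[CH:5]#[C:7]CC#N`, C5 is the terminal carbon of the triple bond and carries one hydrogen. C7, the other carbon of that bond, bears a methylene group, and this methylene group bears the cyano group, one carbon away from C7.

What stands on the right? A single molecule, `N#CCC1=CCN(c2ccccc2)O1`, built on a five-membered ring with one oxygen and one nitrogen side by side. Neither formal charge remains in it.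

Which bonds are new? Two bonds form. C6-C5 joins the methylene end of the nitrone to the terminal carbon of the alkyne. O3-C7 joins the nitrone oxygen to the alkyne carbon that bears the side chain.

Does any pair of bonded atoms come apart? None does, but two drawn bonds change their order. C6-N9 drops to a single bond. C5-C7, triple in the alkyne, stands as a double bond in the ring.

A single level serves throughout, B3LYP-D3(BJ)/def2-SVP in the gas phase, for geometries and harmonic frequencies too; the class is one in which two molecules become one; both reaction energies are differences between the separate, relaxed molecules of the two sides, product side less reactant side. In electronic energy the reaction energy is -58.1 kcal/mol, with zero-point energy -54.1 kcal/mol: this step's correction comes to +4.0 kcal/mol. Every vibration keeps some energy even at absolute zero, its zero-point energy; one molecule made from two has more vibrations than the two had together. For the 22,029 computed steps of whatever class in which two molecules become one, the largest with 28 non-hydrogen atoms, the median correction is +4.5 kcal/mol, four in five from +3.4 kcal/mol to +5.6 kcal/mol; where no class is known, add 4.5 kcal/mol to the electronic reaction energy and keep a margin of 1.1 kcal/mol. That margin comes from the classes counted, most of them cycloadditions, and holds less often outside them. Within the class, over 424 counted steps, the correction has its median at +3.9 kcal/mol; +3.3 kcal/mol to +4.3 kcal/mol holds four of five; this step lies inside that range. To estimate the reaction energy with zero-point energy of a further step of this class, add 3.9 kcal/mol to its electronic reaction energy and allow 0.6 kcal/mol, as far as that range reaches from the median; it is the correction's spread that the margin measures: how accurate the reaction energy is at this level is another matter. Worked on this step, the rule by the count of molecules gives -53.6 kcal/mol; computed: -54.1 kcal/mol; 0.5 kcal/mol apart, inside the count's margin of 1.1 kcal/mol. By the class's rule the estimate is -58.1 kcal/mol plus 3.9 kcal/mol, or -54.2 kcal/mol: a gap of 0.1 kcal/mol to the computed -54.1 kcal/mol, inside that rule's margin of 0.6 kcal/mol; on this step the class's rule is the closer of the two.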